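Which atoms of this azimine and of ethene change their bonds, and what sits on them? Start with the groups on the reacting atoms as drawn in `C[N+:6](=[NH:5])[NH-:9].[CH2:1]=[CH2:7]>>C[N:6]1[NH:5][CH2:1][CH2:7][NH:9]1`: N6, the central nitrogen, carries a methyl group, N5 and N9 at its two ends carry one hydrogen each, and C1 and C7 are methylene ends with no further group. The step drawn here, read from left to right, is a 1,3-dipolar cycloaddition of an azimine to an alkene. The azimine is an open chain of three nitrogens, with a positive formal charge on N6, a negative formal charge on N9, and a double bond between N5 and N6. Ethene is the two-carbon partner, with a double bond between C1 and C7. On the product side stands one neutral molecule, a saturated five-membered ring of N6, N5, C1, C7 and N9. Two bonds form: N5-C1 forms, and N9-C7 forms. N5-N6 drops to a single bond, and C1-C7 drops to a single bond. No bond breaks as drawn. The formal charges on N6 and N9 are gone. The two levels differ in how the energy is computed, not in the structures: the geometries are those of B3LYP-D3(BJ)/def2-SVP; by reaction energy is meant the difference between the separate, relaxed molecules of the two sides; all energies are electronic energies in the gas phase. For this step the calculation gives a reaction energy of -35.7 kcal/mol at M06-2X/def2-TZVP and of -35.8 kcal/mol at ωB97M-V/def2-TZVP; that is a shift of -0.1 kcal/mol. For this class (232 counted steps), shifts run from -2.6 kcal/mol to -1.2 kcal/mol in eight cases of ten, with a median of -2.1 kcal/mol; this step, one of those counted, lies over that span. Given a further step of the class, the estimate of the reaction energy at ωB97M-V/def2-TZVP is the value at M06-2X/def2-TZVP less 2.1 kcal/mol; 0.9 kcal/mol is the margin, as far as that span reaches from the median; the margin tells how well the one level can stand in for the other in this class, not how accurate either is. This step by the rule: -35.7 kcal/mol less 2.1 kcal/mol comes to -37.8 kcal/mol; at ωB97M-V/def2-TZVP the calculation gives -35.8 kcal/mol; the two values lie 2.0 kcal/mol apart, outside the margin.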